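Bonds to account for in `O=[C:6]=[CH:5]Cl.CCOC[CH:7]=[O:8]>>CCOC[C@@H:7]1[C@H:5](Cl)[C:6](=O)[O:8]1`: C5-C7 and C6-O8 form, C5-C6 drops to a single bond, C7-O8 drops to a single bond, and no bond breaks outright. The step drawn here, read from left to right, is a [2+2] cycloaddition of a ketene with a carbonyl compound to a beta-lactone.

Now the partners, atom by atom. The ketene `O=[C:6]=[CH:5]Cl` is chloroketene, a cumulated chain that runs oxygen, C6, C5. C6 is the central carbon: it has a double bond to the oxygen on one side, a double bond to C5 on the other, and carries no substituent of its own. C5 is the terminal carbon and bears one chlorine and one hydrogen. The chlorine therefore stands directly on a reacting atom.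

The carbonyl compound `CCOC[CH:7]=[O:8]` is ethoxyacetaldehyde. C7 is the aldehyde carbon and O8 its oxygen. C7 bears one hydrogen and a methylene group, and that methylene carries the ethoxy group. The ether oxygen is therefore one carbon away from C7, next to a reacting atom and not on one.

The pairing is crosswise. The terminal carbon of the ketene, C5, joins the aldehyde carbon, C7, in the new bond C5-C7. The central carbon of the ketene, C6, joins the aldehyde oxygen, O8, in the new bond C6-O8.

The product `CCOC[C@H:7]1[O:8][C:6](=O)[C@H:5]1Cl` holds a four-membered ring of three carbons and one oxygen. Going round it, the atoms are C5, C6, O8, C7, and then C5 again. The oxygen that came in on the ketene stays outside the ring, double-bonded to C6, which makes C6 the lactone carbonyl carbon and O8 the ring oxygen of the ester. C5 now carries the chlorine, its hydrogen, C6 and C7. C7 carries its hydrogen, the ethoxymethyl group, O8 and C5. The chlorine and the ethoxymethyl group thus end up on neighbouring ring carbons, and both of these carbons are drawn as stereocentres, with a set configuration in the product.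

What remains to ask is how far C5-C7 and C6-O8 have come at the saddle point of this step.

Energies are electronic, at B3LYP-D3(BJ)/def2-SVP in the gas phase, counted from the complex of the two partners; how far a bond has come means the share made of its change in Wiberg bond order between the path's two ends. 19.0 kcal/mol up to the saddle point, -31.0 kcal/mol from end to end of the path. The saddle point has C5-C7 at 2.35 Å (bond order 0.26) and C6-O8 at 1.79 Å (bond order 0.42). There the two forming bonds have come 33% of their way on the mean; in its class, 342 steps computed alike, the median is 34% and eight of ten lie between 29% and 41%: this step lies inside that span. Of these steps the half with a reaction energy of -30.7 kcal/mol or under has its saddle points at a median of 32%, the other half at 36%: 4 points apart, the more downhill half the less far along, but step by step the tie is weak (a correlation of +0.33 between reaction energy and progress; under +0.50): in this class the two halves do not part clearly; this step is of the more downhill half. Beside two other classes computed alike, from the most downhill on, each with its median reaction energy and the median of how far the bonds have come at its saddle points: a 1,3-dipolar cycloaddition of a sulfine (a thiocarbonyl oxide) to an alkyne, 405 steps: -57.5 kcal/mol, 30%; this step's class, 342 steps: -30.7 kcal/mol, 34%; an electrocyclic ring opening of a cyclobutene, 210 steps: -9.5 kcal/mol, 45%. On a next step of this step's class allow for 7 points to either side of the class's median: eight of ten or more of its steps lie within that. At the more reliable ωB97M-V/def2-TZVP the median reaction energy for the 1,3-dipolar cycloaddition of a sulfine to an alkyne would be about -50 kcal/mol in place of -57.5 kcal/mol.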